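`CC(=O)[CH:7]=[N+:2]=[N-:9].FC(F)(F)[N:8]=[CH2:4]`

Which bonds have to be made, and which broken, among C7, N2, N9, N8 and C4? Read them off the reaction as drawn: `CC(=O)[CH:7]=[N+:2]=[N-:9].FC(F)(F)[N:8]=[CH2:4]>>CC(=O)[C@H:7]1[N:2]=[N:9][N:8](C(F)(F)F)[CH2:4]1`. The step drawn here, read from left to right, is a 1,3-dipolar cycloaddition of a diazo compound to an imine.

Take the left-hand molecule, `CC(=O)[CH:7]=[N+:2]=[N-:9]`. What is it? A chain of three atoms, C7, N2 and N9, joined by two drawn double bonds. N2 carries a formal plus charge and N9, the end atom, a formal minus charge. C7, at the other end of the chain, holds one hydrogen and an acetyl group. Now the partner, `[CH2:4]=[N:8]C(F)(F)F`. Here you see the imine double bond C4-N8. C4 is a methylene end with its two hydrogens, and N8 carries a trifluoromethyl group.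

What has to be made? Two new bonds: C7-C4 forms, and N9-N8 forms. The pairing as drawn puts carbon on carbon and nitrogen on nitrogen. And what has to be broken? None of the bonds is lost outright. Instead, C7-N2 drops to a single bond, and C4-N8 drops to a single bond. What about N2-N9? You will find it drawn as a double bond on both sides of the arrow.

Now look at the product, `CC(=O)[C@@H:7]1[CH2:4][N:8](C(F)(F)F)[N:9]=[N:2]1`. What is new in it? A ring of five atoms, closed by the two new bonds and running C7, N2, N9, N8, C4. The formal charges on N2 and N9 are gone. C7 now bears four different neighbours: its hydrogen, the acetyl group, N2 and C4. C4 keeps its two hydrogens and stands between C7 and N8, and N8 holds the trifluoromethyl group, C4 and N9.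

Both barriers count from the separated molecules, at B3LYP-D3(BJ)/def2-SVP, with geometries and harmonic frequencies of that level, as ideal gases at 298.15 K and 1 atm each; in this class two molecules meet at the saddle point. The Gibbs free energy of activation is the electronic barrier plus the changes in zero-point energy and thermal enthalpy, plus the entropy term, which is minus the temperature times the change in entropy. This reaction's barrier: 12.3 kcal/mol in electronic energy, 26.1 kcal/mol in free energy; the correction is +13.8 kcal/mol. By itself the entropy term is +13.1 kcal/mol: two molecules that moved freely are one unit at the saddle point, and that motion is now vibration. Four in five of 54 counted reactions of the class show a correction from +13.8 kcal/mol to +15.8 kcal/mol, median +14.7 kcal/mol; here it lies at the lower end of that range. A margin of 1.1 kcal/mol around the electronic barrier plus 14.7 kcal/mol took in at least four in five of these reactions: keep it for a further reaction. This reaction's own sum, 27.0 kcal/mol, misses the computed 26.1 kcal/mol by 0.9 kcal/mol: inside the margin.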